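`C/[N+:9]([CH2-:8])=[CH:5]/c1ccc(F)cc1.FC(F)(F)[CH:3]=[CH2:6]`

I start with what has to be made: C5-C6 and C8-C3 are the two bonds that form in `C/[N+:9]([CH2-:8])=[CH:5]/c1ccc(F)cc1.FC(F)(F)[CH:3]=[CH2:6]>>C[N:9]1[CH2:8][C@H:3](C(F)(F)F)[CH2:6][C@@H:5]1c1ccc(F)cc1`. Nothing has to break outright. C5-N9 drops to a single bond, and so does C6-C3.

Now the partners, one at a time. The dipole is `C/[N+:9]([CH2-:8])=[CH:5]/c1ccc(F)cc1`. Its middle atom is N9, which carries the positive formal charge and a methyl group. C8 is a methylene end with the negative formal charge. C5 bears one hydrogen and the fluorophenyl ring. The alkene is `FC(F)(F)[CH:3]=[CH2:6]`. C3 carries the trifluoromethyl group, and C6 is its methylene end.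

I join the atoms as the labels say: C8 goes to C3, and C5 goes to C6. That gives a ring of five atoms, N9, C8, C3, C6 and C5, and it is the ring of `C[N:9]1[CH2:8][C@H:3](C(F)(F)F)[CH2:6][C@@H:5]1c1ccc(F)cc1`. The fluorophenyl ring stays on C5, the trifluoromethyl group on C3, the methyl group on N9.

As drawn, from left to right, this step is a 1,3-dipolar cycloaddition of an azomethine ylide to an alkene. The transition state of this step is exo, with trifluoromethyl as the reference group.

Two things are open to me: where the saddle point falls, and how the two new bonds move relative to each other. I fix my terms for heights. Barriers are counted from the complex of the two partners; unless something else is named they are given in electronic energy, in the gas phase, at B3LYP-D3(BJ)/def2-SVP. I need a measure for the bonds as well. Here, by bond order is meant the Wiberg bond order in the IAO basis.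

Where does the transition state lie? The transition state is reached at 26% of the stretch of the path in which the bonds change. I look at C5-C6 and C8-C3 at that point. Once 26% of the stretch of the path in which the bonds change lies behind, the electronic energy at B3LYP-D3(BJ)/def2-SVP in the gas phase has come to 1.4 kcal/mol above the complex of the two partners; C5-C6 measures 2.49 Å (bond order 0.23), C8-C3 measures 2.49 Å (0.22). For this step I write down a barrier of 1.4 kcal/mol above the complex of the two partners, in electronic energy at B3LYP-D3(BJ)/def2-SVP in the gas phase. Beside it I set a barrier of 1.7 kcal/mol above the complex of the two partners, in electronic energy at ωB97M-V/def2-TZVP//B3LYP-D3(BJ)/def2-SVP in the gas phase.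

How far have the two forming bonds come at that saddle point? The two forming bonds have made 19% of their change in bond order at the transition state, on average: by that measure (under 40% early, over 60% late) it is early; where it lies on the way, in per cent of the stretch, is another measure. Does one of them stand out there? C5-C6 and C8-C3 are about equally far along at the transition state.

Do C5-C6 and C8-C3 change together or one after the other? Along the path C8-C3 and C5-C6 change together. I note one plain fact on the profile as well: the path has a single stage.

I move on along the path and stay with the pairs C5 and C6, C8 and C3. Once 98% of the stretch of the path in which the bonds change lies behind, the electronic energy at B3LYP-D3(BJ)/def2-SVP in the gas phase has come to 43.8 kcal/mol below the complex of the two partners; C5-C6 measures 1.69 Å (bond order 0.91), C8-C3 measures 1.67 Å (0.91).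

The path goes on beyond the point at 98% of that stretch: the energy there is still 13.0 kcal/mol above the minimum at the product end of the path. For the whole step the calculation gives a reaction energy of -56.8 kcal/mol between the minima at the two ends of the path, in electronic energy at B3LYP-D3(BJ)/def2-SVP in the gas phase. For steps of this kind the more reliable ωB97M-V/def2-TZVP puts the reaction energy about 9 kcal/mol lower than B3LYP-D3(BJ)/def2-SVP does, which would make it about -66 kcal/mol for this step.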